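In `O=[C:3]1C=C[CH:5]([OH:9])[O:2]1>>O=[C:3](/C=C\[CH:5]=[O:2])[OH:9]`, C3-O9 has to be made, C3-O2 and C5-O9 have to be broken, and C5-O2 rises to a double bond. In this step a carbon-oxygen bond forms, two carbon-oxygen bonds break and a carbon-oxygen single bond becomes a double bond; the steps of its class, steps that start from one molecule, taken from two public data sets and computed anew, all share this pattern of bonds between the same elements. In the steps of one class the same bonds change and the same ones share an atom; the members have at most 10 non-hydrogen atoms. The reactant is a cyclic ester whose ring holds five atoms: C3, O2, C5 and the two carbons of a carbon-carbon double bond. C3 is the carbonyl carbon of the ester; beside its carbonyl oxygen it bears O2 and one of the two alkene carbons. C5 is the saturated ring carbon bonded to O2, and it also bears one hydrogen, the hydroxyl oxygen O9 and the other alkene carbon. O2 is bonded to both C3 and C5, whereas O9 is bonded to C5 and its own hydrogen, and to no other atom. With O2 and O9 on one carbon, C5 is the carbon of a cyclic hemiacetal. The reacting atoms C3, O2, C5 and O9 form a ring of four atoms at the saddle point. The product is an open chain with no ring: C3 now bears the hydroxyl group of O9 beside its carbonyl oxygen, a carboxylic acid, and C5 bears O2 as the doubly bonded oxygen of an aldehyde, with its one hydrogen. B3LYP-D3(BJ)/def2-SVP for energies, geometries and harmonic frequencies alike, an ideal gas at 298.15 K and 1 atm; in this class one molecule passes through the saddle point, and barriers count from the minimum at the reactant end of the path. Three terms lead from the electronic barrier to the free energy of activation: zero-point energy, thermal enthalpy, and minus the temperature times the entropy, each as a change. A correction of -2.5 kcal/mol leads from this step's barrier of 65.9 kcal/mol in electronic energy to 63.4 kcal/mol in free energy. 110 of this class's steps give a median correction of -2.1 kcal/mol; their middle four fifths span -3.4 kcal/mol to -0.9 kcal/mol; the step told here lies inside that range. An estimate for a further step of the class: its electronic barrier with 2.1 kcal/mol taken off, give or take 1.3 kcal/mol; at least four counted steps in five bear that out. 65.9 kcal/mol less 2.1 kcal/mol leaves 63.8 kcal/mol; computed: 63.4 kcal/mol; the gap, 0.4 kcal/mol, lies inside the margin.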